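A: Take the reaction as drawn, `C/[CH:8]=[CH:4]/[CH2:9][O:1]/[CH:2]=[CH:3]/c1ccc(O)cc1>>C[C@H:8]([CH:4]=[CH2:9])[C@H:3](c1ccc(O)cc1)[CH:2]=[O:1]`, and read the groups around the reacting atoms. C8 carries a methyl group and is double-bonded to C4. C4 is joined to C9, a methylene carbon with two hydrogens, and C9 is bonded to the ether oxygen O1. On the other side of O1 stands C2, which bears one hydrogen and is double-bonded to C3. C3 carries a para-hydroxyphenyl ring.

B: Read the product the same way.

A: C3 and C8 are now bonded to each other. C3 keeps its ring and C8 keeps its methyl group. C2 has become an aldehyde carbon with O1 as its oxygen, and C4 and C9 make up a vinyl group on C8.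

B: Then name the bonds that change.

A: C3-C8 forms and O1-C9 breaks. The ring and the methyl group sit on the two atoms of C3-C8. C2-O1 rises to a double bond, C4-C9 rises to a double bond, C3-C2 drops to a single bond and C4-C8 drops to a single bond. As drawn, from left to right, this step is a Claisen-type [3,3]-sigmatropic rearrangement of an allyl vinyl or allyl aryl ether, sulfide or amine.

B: What level and what kind of energy do we count with?

A: The level is B3LYP-D3(BJ)/def2-SVP in the gas phase, the energies are given in electronic energy and a barrier is counted from the minimum at the reactant end of the path, unless something else is named. By bond order is meant the Wiberg bond order in the IAO basis.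

B: Which bonds do we look at along the path?

A: On the climb the pair to watch is C3-C8 and O1-C9: at 26% of the stretch of the path in which the bonds change, the electronic energy at B3LYP-D3(BJ)/def2-SVP in the gas phase is 21.1 kcal/mol above the minimum at the reactant end of the path, with C3-C8 at 2.56 Å (bond order 0.14), O1-C9 at 1.85 Å (0.55).

B: Where does the transition state lie?

A: The transition state is reached at 40% of the stretch of the path in which the bonds change. There O1, C2, C3, C8, C4 and C9 form a ring of six atoms, in a chair.

B: How high does it stand?

A: The calculation finds a barrier of 22.9 kcal/mol at B3LYP-D3(BJ)/def2-SVP in the gas phase, in electronic energy, above the minimum at the reactant end of the path. Beside it stands a barrier of 29.1 kcal/mol at ωB97M-V/def2-TZVP//B3LYP-D3(BJ)/def2-SVP in the gas phase, in electronic energy, above the minimum at the reactant end of the path.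

B: How far have C3-C8 and O1-C9 changed at that point?

A: The two forming and breaking bonds have made 45% of their change in bond order at the transition state, on average: by that measure (under 40% early, over 60% late) it is central; where it lies on the way, in per cent of the stretch, is another measure.

B: Do C3-C8 and O1-C9 change together, or one after the other?

A: Along the path C3-C8 lags behind O1-C9. O1-C9 is half changed at 31% of the stretch of the path in which the bonds change, and C3-C8 is half changed at 60% of that stretch. Along the path the bonds change in one stage.

B: What do C3-C8 and O1-C9 look like past the transition state?

A: At 75% of the stretch of the path in which the bonds change, the electronic energy at B3LYP-D3(BJ)/def2-SVP in the gas phase is 12.9 kcal/mol above the minimum at the reactant end of the path, with C3-C8 at 2.01 Å (bond order 0.65), O1-C9 at 2.40 Å (0.07). At 75% of that stretch the path is not yet at its end: the energy there lies 24.2 kcal/mol above the minimum at the product end of the path. The step has a -11.3 kcal/mol reaction energy at B3LYP-D3(BJ)/def2-SVP in the gas phase, in electronic energy, between the minima at the two ends of the path.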